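Among the bonds to be made and broken in `C[C:9](=[CH2:7])[C:5](c1ccc([N+](=O)[O-])cc1)=[N+:1]=[N-:3]>>C[C:9]1=[C:5](c2ccc([N+](=O)[O-])cc2)[N:1]=[N:3][CH2:7]1`, the one new connection is C7-N3. As drawn, from left to right, this step is a 1,5-electrocyclisation of a vinyldiazo compound to a 3H-pyrazole. The reactant is an open chain of five atoms in the order C7, C9, C5, N1, N3. C7 is a terminal methylene carbon with two hydrogens and no other substituent, joined by a double bond to C9. C9 carries a methyl group and is joined by a single bond to C5. C5 carries a para-nitrophenyl group and is the carbon of the diazo unit, in which N1 bears the formal positive charge and N3 the formal negative charge. N3 is the terminal nitrogen, bonded to N1 alone and bearing no substituent. The two chain ends, C7 and N3, are the atoms that have to meet, and no bond between neighbouring atoms is lost in the drawing. In the same step, C7-C9 and C5-N1 drop to single bonds and C9-C5 rises to a double bond. The new ring is five-membered and closed by C7-N3: C7 now bears N3 beside C9 and its two hydrogens, N3 is bonded to C7 and N1, and N1 and N3 are formally neutral. Electronic energies in the gas phase, barriers from the reactant at its lowest located minimum; both levels on geometries from B3LYP-D3(BJ)/def2-SVP. Between B3LYP/def2-SVP and B3LYP-D3(BJ)/def2-SVP this step's barrier moves by -0.2 kcal/mol: from 24.2 kcal/mol to 24.0 kcal/mol. The class's own record, 65 steps computed alike: a median move of -0.3 kcal/mol, eight of ten from -0.7 kcal/mol to -0.1 kcal/mol: this step lies inside that span. A small median move, -0.3 kcal/mol: the allowance is what to mind; take the barrier at B3LYP/def2-SVP of a next step computed alike and add the median of its class; the barrier at B3LYP-D3(BJ)/def2-SVP should lie within 0.4 kcal/mol of that: eight of ten or more of the counted steps lay inside. Two distances for this step: 0.2 kcal/mol between its barriers at B3LYP/def2-SVP and at B3LYP-D3(BJ)/def2-SVP as they stand, 0.1 kcal/mol once the median is added (23.9 kcal/mol): the latter is within the allowance. The 65 steps counted include this step.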